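`C[N+:8]([B-:6](F)(F)[CH2:5][C:4](c1ccco1)=[CH2:1])=[CH2:9]>>C[N:8]([B:6](F)F)[CH2:9][CH2:1][C:4](c1ccco1)=[CH2:5]`

`C[N+:8]([B-:6](F)(F)[CH2:5][C:4](c1cccc(C#N)c1)=[CH2:1])=[CH2:9]>>C[N:8]([B:6](F)F)[CH2:9][CH2:1][C:4](c1cccc(C#N)c1)=[CH2:5]`

Each of the two reactions drawn here, read from left to right, is a transfer of the allyl group from boron to the imine carbon within the adduct of an allylborane with an imine, over a ring of six, giving an aminoborane.

The single change between the two structures is the group on C4. The 2-furyl member carries there a ring of five atoms with one oxygen, joined to C4 through the carbon beside that oxygen. The 3-cyanophenyl member carries a benzene ring with a cyano group meta to the ring carbon bonded to C4. Everything else in the two reactants is drawn alike. Boron B6 holds two fluorines, the methylene C5 and nitrogen N8, and it bears the formal negative charge. N8 bears the formal positive charge, a methyl group and a double bond to the methylene C9. C5 is joined to C4, and C4 has a double bond to the terminal methylene C1. C1, C4, C5, B6, N8 and C9 make up the ring of six reacting atoms. C1-C9 forms, C5-B6 breaks, C1-C4 drops to a single bond, C4-C5 rises to a double bond, and N8-C9 drops to a single bond. C4 keeps its three neighbours, and the changed group stands on it, next to C1, which takes the new bond, and next to C5, which parts from boron. Each product is a neutral aminoborane: N8 holds B6 with its two fluorines, the methyl group and C9. C9 is joined to C1, C1 to C4, and C4 carries the changed group and a double bond to the terminal methylene C5.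

Which barrier is the lower is said only for gaps over 1.0 kcal/mol; the barriers are given in electronic energy, all of them at B3LYP-D3(BJ)/def2-SVP; no structure is optimised anew in the solvent model: the geometries are the gas-phase ones; for either member a barrier is the height above the reactant at its lowest located minimum.

The 2-furyl member's barrier stands at 3.3 kcal/mol and the 3-cyanophenyl member's at 4.7 kcal/mol in the gas phase; the 2-furyl member's is the lower by 1.4 kcal/mol.

In a conductor-like polarizable continuum model of acetonitrile the calculation gives 4.7 kcal/mol for the 2-furyl member and 6.2 kcal/mol for the 3-cyanophenyl member; between the two lies a gap of 1.5 kcal/mol, the 2-furyl member being the lower.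

Set against the gas phase, the conductor-like model of acetonitrile moves the 2-furyl member's barrier by +1.4 kcal/mol and the 3-cyanophenyl member's by +1.5 kcal/mol; the gap between the two, counted as the 3-cyanophenyl member's barrier less the 2-furyl member's, changes from +1.4 kcal/mol to +1.5 kcal/mol, by 0.1 kcal/mol.

Among 182 counted pairs that 134 reactions of the class form, by size, the median move is 2.0 kcal/mol for a barrier and 0.5 kcal/mol for a gap, and eight gaps of ten move by 1.0 kcal/mol or less; taken over the 117 pairs whose gap is called in the gas phase: the same order in the conductor-like model of acetonitrile in 102, the other order in none, too close to call in 15; the class's count takes in this pair too.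

As for a further pair of this class, the gap in the gas phase stands for the gap in the conductor-like model of acetonitrile, give or take 1.0 kcal/mol in eight cases of ten; against a gap's 0.5 kcal/mol, a barrier's own median move is 2.0 kcal/mol: twice as much or more; how true the continuum model is lies outside these numbers.

With 0.1 kcal/mol, the move of this pair's gap lies within the allowance of 1.0 kcal/mol; the order of the two holds, with the 2-furyl member the lower in the gas phase as in the conductor-like model of acetonitrile.

How often such an estimate holds was counted on some computed cases of the class; for further cases it may hold less often.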